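Let us begin with what the board shows. `C/[N:4]=[N+:9](\C)[N-:7]C(=O)C(F)(F)F` is a chain of three nitrogens. N4 at one end carries a methyl group and is joined to the central N9 by a double bond. N9 carries a second methyl group and the formal positive charge. N7 at the other end carries the formal negative charge and a trifluoroacetyl group, with the carbonyl carbon bound directly to N7. The partner is `CS[C:6]#[CH:5]`, a terminal alkyne. C6 carries a methylthio group through sulfur, and C5 carries one hydrogen.

Two ends of the chain and two ends of the triple bond: we can put them together in two ways. On path 1 the pairing is N4 with C5 and N7 with C6: `C/[N:4]=[N+:9](\C)[N-:7]C(=O)C(F)(F)F.CS[C:6]#[CH:5]>>CS[C:6]1=[CH:5][N:4](C)[N:9](C)[N:7]1C(=O)C(F)(F)F`. Here N4-C5 and N7-C6 are the new bonds, and the nitrogen with the trifluoroacetyl group ends up beside the carbon with the methylthio group. On path 2 the pairing is crossed, N4 with C6 and N7 with C5: `C/[N:4]=[N+:9](\C)[N-:7]C(=O)C(F)(F)F.CS[C:6]#[CH:5]>>CS[C:6]1=[CH:5][N:7](C(=O)C(F)(F)F)[N:9](C)[N:4]1C`. Here N4-C6 and N7-C5 are the new bonds, and the nitrogen with the trifluoroacetyl group ends up beside the carbon with the hydrogen. In each drawn product we count a five-membered ring of three nitrogens and two carbons, with a carbon-carbon double bond in place of the triple bond. N4-N9 drops to a single bond on both paths.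

The forecaster reasoned that the lone pairs of the methylthio group would raise the occupied orbital of the alkyne and concentrate it on C5. The forecaster thought that the trifluoroacetyl group would pull charge out of N7 and make the dipole electron-poor. The empty orbital of that dipole should sit mainly on N4. The forecaster argued that the occupied orbital of the alkyne should meet the empty orbital of the dipole and pair C5 with N4. The forecaster expected that path 1 would have the lower barrier.

What follows is electronic energy at ωB97M-V/def2-TZVP on geometries from B3LYP-D3(BJ)/def2-SVP in the gas phase wherever nothing else is named, with each barrier counted from the separated molecules. The blind forecast that path 1 would have the lower barrier does not hold: the barrier in electronic energy above the separated molecules at ωB97M-V/def2-TZVP//B3LYP-D3(BJ)/def2-SVP in the gas phase on path 1, 12.7 kcal/mol, and that on path 2, 13.4 kcal/mol, are about the same.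

With both barriers on the board, we walk each path to its saddle point. One convention goes up alongside them: bond orders are Wiberg bond orders in the IAO basis and charges are IAO charges, at B3LYP-D3(BJ)/def2-SVP. We start with path 1, where N4-C5 and N7-C6 are the bonds to watch. On average the two forming bonds stand at 29% of their change in bond order at the transition state of path 1. On path 2 the bonds to watch are N4-C6 and N7-C5. On average the two forming bonds stand at 32% of their change in bond order at the transition state of path 2. The transition state is early in both paths.

What do we write under the two barriers? The barrier in electronic energy above the separated molecules at ωB97M-V/def2-TZVP//B3LYP-D3(BJ)/def2-SVP in the gas phase of path 2 and that of path 1 lie 0.7 kcal/mol apart, which counts as about the same. Path 1 and path 2 lie too close to name a winner.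

We can still set the two saddle points side by side, one question at a time. How evenly do the two new bonds grow on each path? The synchronicity at the transition state of path 2, 0.96, is larger than that at the transition state of path 1, 0.67. Bond by bond, at the transition state of path 1, N7-C6 is less advanced than N4-C5, and at the transition state of path 2, N7-C5 and N4-C6 are about equally far along.

Next come the charges on the outer nitrogens of the chain. The charge on N4 at the transition state of path 1, -0.14 e, is more positive than that at the transition state of path 2, -0.21 e. For the nitrogen with the trifluoroacetyl group, the charge on N7 at the transition state of path 2, -0.23 e, is more positive than that at the transition state of path 1, -0.29 e. On the alkyne carbons, path 1 has C5 with a charge of -0.22 e at the transition state of path 1 and C6 with a charge of -0.22 e. Path 2 has C6 with a charge of -0.20 e at the transition state of path 2 and C5 with a charge of -0.17 e.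

What of the two products? The reaction energy in electronic energy between the separate, relaxed molecules of the two sides at ωB97M-V/def2-TZVP//B3LYP-D3(BJ)/def2-SVP in the gas phase on path 1, -60.6 kcal/mol, and that on path 2, -61.3 kcal/mol, are about the same.

One further pair of barriers goes on the board beside the first. The barrier in electronic energy above the separated molecules at B3LYP-D3(BJ)/def2-SVP in the gas phase on path 1, 5.6 kcal/mol, and that on path 2, 6.2 kcal/mol, are about the same.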